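`CO[c:7]1[cH:3][cH:8][cH:5]c(=O)[o:1]1.FC(F)(F)[C:2]#[CH:4]>>CO[C@:7]12[CH:3]=[CH:8][C@H:5](C(=O)[O:1]1)[C:2](C(F)(F)F)=[CH:4]2`

`CO[c:7]1[cH:3][cH:8][cH:5]c(=O)[o:1]1.CO[C:2]#[CH:4]>>CO[C@@:7]12[CH:3]=[CH:8][C@@H:5](C(=O)[O:1]1)[C:2](OC)=[CH:4]2`

Read from left to right, both reactions drawn here are of one class: each is a Diels-Alder reaction of a 2-pyrone with an alkyne.

Both the trifluoromethyl member and the methoxy member start from one and the same pyrone, `CO[c:7]1[cH:3][cH:8][cH:5]c(=O)[o:1]1`, a six-membered ring of five carbons and one oxygen. In this ring O1 stands between the lactone carbonyl carbon and C7, which carries a methoxy group, while C3, C8 and C5 each carry a hydrogen. The four carbons C7, C3, C8 and C5 make up the diene. The other reactant in each member is a terminal alkyne, with a hydrogen on C4 and a substituent on C2: `[CH:4]#[C:2]C(F)(F)F` in the trifluoromethyl member and `[CH:4]#[C:2]OC` in the methoxy member. The drawn change is the same in both reactions: two bonds form, C5-C2 and C7-C4, and none breaks. C3-C7 and C5-C8 drop to single bonds, C8-C3 rises to a double bond, and C2-C4 passes from a triple to a double bond. The one group changed is the substituent on C2, a trifluoromethyl group in one member and a methoxy group in the other. It sits directly on an atom that gains a bond, the new bond to C5. Each product is a bicyclic lactone with C5 and C7 as bridgeheads, joined by three two-atom bridges: C8 and C3, C2 and C4, and the carbonyl carbon with O1. The methoxy group on C7 stays in place in both products.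

No structure is optimised anew in the solvent model: the geometries are the gas-phase ones; gaps of 1.0 kcal/mol or less are left uncalled; either member's barrier starts from the separated molecules; the kind of energy and the level stay the same throughout: electronic energy, at B3LYP-D3(BJ)/def2-SVP.

In the gas phase the barrier is 16.4 kcal/mol for the trifluoromethyl member and 18.9 kcal/mol for the methoxy member; the gap is 2.5 kcal/mol, and the lower barrier is the trifluoromethyl member's.

The trifluoromethyl member comes to a barrier of 16.8 kcal/mol in a conductor-like polarizable continuum model of toluene, the methoxy member to one of 20.0 kcal/mol, a gap of 3.2 kcal/mol with the trifluoromethyl member as the lower.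

The trifluoromethyl member's barrier moves by +0.4 kcal/mol from the gas phase to the conductor-like model of toluene, the methoxy member's by +1.1 kcal/mol: the gap (the methoxy member's barrier less the trifluoromethyl member's) goes from +2.5 kcal/mol to +3.2 kcal/mol and so moves by 0.7 kcal/mol.

For the 533 pairs counted in this class, which 315 reactions make up, the same change of medium moves a barrier by 0.7 kcal/mol in the median and a pair's gap by 0.2 kcal/mol, sizes without sign; eight of ten gaps move by 0.5 kcal/mol or less; among the 344 pairs with a called gap in the gas phase the order is the same in the conductor-like model of toluene for 320, the other way round for none and too close to call for 24; this pair is one of those counted.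

For a further pair of this class, the gap in the conductor-like model of toluene is usually found within 0.5 kcal/mol of the gap in the gas phase; against a gap's 0.2 kcal/mol, a barrier's own median move is 0.7 kcal/mol: twice as much or more; these numbers are on the change of medium alone, not on how true the continuum model is.

Worked on this pair: a move of 0.7 kcal/mol, beyond the 0.5 kcal/mol that eight of ten keep; the trifluoromethyl member has the lower barrier in the gas phase and in the conductor-like model of toluene alike: the order holds.

How often such an estimate holds was counted on some computed cases of the class; for further cases it may hold less often.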